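In `CS[C:5](=[S:2])[O:6][C@@H:9](CC#N)[CH3:3]>>CS[C:5]([SH:2])=[O:6].N#CC[CH:9]=[CH2:3]`, the bond to be made is H3-S2, and the bonds to be broken are H3-C3 and C9-O6. As drawn, from left to right, this step is a Chugaev elimination. The reactant `CS[C:5](=[S:2])[O:6][C@H:9]([CH3:3])CC#N` is a single molecule, an ester of a dithiocarbonic acid. Its central carbon C5 bears three heteroatoms: S2 through a double bond, O6 through a single bond, and the sulfur of a methylsulfanyl group through a single bond. O6 links C5 to C9, a stereocentre as drawn, which carries one hydrogen, the methyl carbon C3 and a cyanomethyl group. H3 is one of the three hydrogens on C3. The methylsulfanyl group and the cyanomethyl group stand outside the reacting atoms, and each is intact on both sides of the reaction as drawn. The chain C3, C9, O6, C5, S2 carries H3 at one end and takes it up at the other. At the saddle point, the reacting atoms S2, C5, O6, C9, C3 and H3 form a ring of six atoms. The single reactant gives two products. In `[CH2:3]=[CH:9]CC#N`, C3-C9 rises to a double bond: C3 is now a terminal methylene carbon, and C9, with its one hydrogen and the cyanomethyl group, is no longer a stereocentre. In `CS[C:5](=[O:6])[SH:2]`, O6-C5 rises to a double bond, C5-S2 drops to a single bond, and S2 now bears the former H3. Geometries from B3LYP-D3(BJ)/def2-SVP; on them electronic energies in the gas phase, barriers from the reactant at its lowest located minimum. From B3LYP-D3(BJ)/def2-SVP to B3LYP-D3(BJ)/def2-TZVP this step's barrier goes from 39.7 kcal/mol to 38.2 kcal/mol: by -1.5 kcal/mol. In its class, 94 steps computed alike, the same change comes to -1.6 kcal/mol in the median and to between -2.3 kcal/mol and -1.0 kcal/mol in eight of ten: this step lies inside that span. Add the class's median to a barrier at B3LYP-D3(BJ)/def2-SVP: in eight of ten or more of these steps the sum lay within 0.7 kcal/mol of the barrier at B3LYP-D3(BJ)/def2-TZVP; on a next step of the class allow for as much. This step's own sum, 38.1 kcal/mol, misses its barrier at B3LYP-D3(BJ)/def2-TZVP by 0.1 kcal/mol: within the allowance; with nothing added the two barriers lie 1.5 kcal/mol apart; this step is itself among the 94 steps counted.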